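Student: What is attached to each reacting atom in this step, and which bonds differ between the two sides?

Tutor: Start with the drawing, where a benzene ring, an oxygen and a thiocarbonyl carbon stand around the reacting atoms: `CCc1cc[c:6]([O:1][C:3](SC)=[S:8])cc1>>CCc1cc[c:6]([S:8][C:3](SC)=[O:1])cc1`. The step drawn here, read from left to right, is a 1,3 shift of an aryl group from oxygen to sulfur in O-aryl thiono compounds.

On the left, C6 is a ring carbon that carries no hydrogen and is bonded to O1. The two ring carbons next to C6 each carry a hydrogen, and the ring carbon para to C6 bears an ethyl group. O1 has two partners, C6 and C3, with a single bond to each. C3 holds S8 by a double bond and also bears a methylsulfanyl group, a sulfur with a methyl on it. S8 is a terminal atom, bonded to C3 alone.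

On the right, the molecule is a carbonyl compound. C3 holds O1 by a double bond and two sulfurs by single bonds, S8 and the sulfur of the methylsulfanyl group. O1 is now the terminal atom, and S8 has the two partners, C6 and C3.

C6-S8 is the new bond, and C6-O1 is lost. O1-C3 rises to a double bond, and C3-S8 drops to a single bond.

Reaction energies are differences between the reactant and the product, each at its lowest located minimum; the geometries come from B3LYP-D3(BJ)/def2-SVP and stay the same at both levels; the energies are electronic, in the gas phase. The reaction energy of this step is -13.4 kcal/mol at B3LYP-D3(BJ)/def2-SVP, -15.8 kcal/mol at B3LYP-D3(BJ)/def2-TZVP: a shift of -2.4 kcal/mol. Over 253 counted steps of this class, the median shift is -2.4 kcal/mol, with eight of ten between -2.9 kcal/mol and -2.2 kcal/mol; this step is among those counted and lies inside that span. As to a further step of the class, the reaction energy at B3LYP-D3(BJ)/def2-TZVP is estimated as the one at B3LYP-D3(BJ)/def2-SVP less 2.4 kcal/mol; 0.5 kcal/mol is the margin, that span's farthest reach from its median; the margin is on the shift between the two levels alone, not on how accurate either level is. Worked on this step, -13.4 kcal/mol less 2.4 kcal/mol makes -15.8 kcal/mol: the value at B3LYP-D3(BJ)/def2-TZVP, to the tenth; if the 2.4 kcal/mol is left out, the gap comes to 2.4 kcal/mol.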